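Every bond, every ring and every substituent stays in place across the step, and the end carries the same drawing as the start; only the orientation of one ring against its neighbour alters. The step, each time, is a turn about the bond linking two aromatic rings, through the flat form. A pair of biaryl systems illustrates it: `c1[cH:10][c:7](ccc1Cn1c2CCCCC(c2nc1CCC)=O)-[c:5]1[cH:11]cc[cH:1][c:4]1-[c:6]1[n:9](nn[n:2]1)[CH3:8]`, molecule A, and `o1c2c([c:20](=[O:16])[c:19](-[c:14]3[c:12]([CH3:18])ccc[cH:13]3)[c:15]1-[c:17]1ccc(cc1)S(=O)(=O)C)cccc2`, molecule B. Both geometries and energies stem from a neural network potential, OrbMol v2. In both drawings the axis joins a benzene ring to a heterocycle. Each ring holds an atom on either side of the axis, and in the passage through the plane these atoms meet in pairs. The heterocycles differ: molecule A has a tetrazole ring, joined through its sole carbon, and molecule B has the oxygen ring of a chromone, fused to a further benzene ring.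

Next to the axis of molecule A, C5 bears an aryl ring, C1 bears a hydrogen, N9 bears a methyl group and N2 is bare. The ring on C5 is itself a benzene ring, with a methylene link at its para position leading to an imidazole. In the flat form of molecule A C5 lines up with N2, and C1 with N9. Each passing pair in this system holds a single substituent, and its partner carries none.

Of the four atoms beside the axis of molecule B, C13 bears a hydrogen, C12 bears a methyl group, C20 bears a carbonyl oxygen and C15 bears an aryl ring. The ring at C17 holds a methylsulfonyl group at its para position. In the flat form of molecule B C12 lines up with C20, and C13 with C15. Here the methyl group meets the carbonyl oxygen, which puts a substituent on each atom of that pair, and the hydrogen meets the aryl ring.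

Gas-phase electronic energy is meant, counted from the first minimum. The step in the first system demands a barrier of 8.2 kcal/mol for molecule A. A single starting conformer stands behind each barrier. In the first minimum the angle between the two ring planes of molecule A is about 55°, at the saddle point 1°, in the second minimum about 65°. At the saddle point the dihedral angle C5-C4-C6-N9 of molecule A comes to 179°. Where C5 of molecule A passes N2, the nearest approach is C7···N2 at 2.75 Å, and where C1 of molecule A passes N9, H1···H8 closes to 2.12 Å at the transition state. C4-C6 of molecule A moves from 1.47 Å through 1.48 Å at the saddle point to 1.47 Å, and the angle C5-C4-C6 of molecule A moves from 122° through 121° in the transition state to 120°. C7-C5 of molecule A turns as well on the way. Counted from the start, the final form of molecule A is 2.4 kcal/mol higher, and the profile lists 5.8 kcal/mol for the reverse step of molecule A. One way over the top was located for each molecule, and more may exist.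

The passage of the second system requires a 23.8 kcal/mol barrier for molecule B. At the transition state the twist about C14-C19 of molecule B comes to 5°; it is about 65° in the first minimum and about 65° in the second minimum. Where C12 of molecule B passes C20, the nearest approach is H18···O16 at 2.26 Å. A turn about C15-C17 of molecule B comes with the motion. The end of molecule B lies at 0.0 kcal/mol against the start, which counts as level. The potential imitates ωB97M-V with def2-TZVPD. Set side by side, both profiles run over the same kind of passage through the plane. Molecule A passes over a barrier 15.6 kcal/mol lower than that of molecule B. Beyond the flanking atoms, molecule A carries a propyl-substituted imidazole fused to a cycloheptanone ring, and molecule B carries its chromone and methylsulfonyl-bearing ring. The molecules differ in more than the groups next to the axis.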